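On the board we have `CC(=O)[N-:6]/[N+:5](C)=[N:8]/C(F)(F)F.FC(F)[C:2]#[CH:9]>>CC(=O)[N:6]1[N:5](C)[N:8](C(F)(F)F)[C:2](C(F)F)=[CH:9]1`. N5 sits between N6 and N8 and carries a methyl group and the formal positive charge. N6 carries the acetyl group and the formal negative charge, and N8 carries the trifluoromethyl group. C2 and C9 are the two carbons of the triple bond: C2 bears the difluoromethyl group and C9 bears a hydrogen. N8-C2 forms and N6-C9 forms. The drawn product is a ring of five atoms.

The step drawn here, read from left to right, is a 1,3-dipolar cycloaddition of an azimine to an alkyne.

From these structures one would expect the acetyl group to draw the charge of N6 into its carbonyl and leave that end less nucleophilic. The forecaster reasoned that this stabilisation would have to be paid back on the way up. The difluoromethyl group was thought to activate the alkyne only modestly. The barrier should therefore stand above those of very reactive dipoles. For the overall energy, the forecaster reasoned that two strong nitrogen-carbon bonds would replace two weaker pi interactions. It reasoned that the two nitrogen-nitrogen single bonds of the ring would be weak and would temper the gain. The forecaster concluded that the step would run downhill.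

Let us fix our terms: barriers are counted from the separated molecules; unless something else is named they are given in electronic energy, in the gas phase, at ωB97M-V/def2-TZVP//B3LYP-D3(BJ)/def2-SVP. The calculation gives an 11.9 kcal/mol barrier in electronic energy above the separated molecules at ωB97M-V/def2-TZVP//B3LYP-D3(BJ)/def2-SVP in the gas phase. As to the climb, the blind forecast of 16.0 kcal/mol for the barrier in electronic energy above the separated molecules at ωB97M-V/def2-TZVP//B3LYP-D3(BJ)/def2-SVP in the gas phase lies 4.1 kcal/mol over the calculated value.

Now we walk through the kinds of energy. With zero-point energy we reach a 12.9 kcal/mol barrier in electronic energy with zero-point energy above the separated molecules at ωB97M-V/def2-TZVP//B3LYP-D3(BJ)/def2-SVP in the gas phase. Enthalpy brings us to a 12.4 kcal/mol barrier in enthalpy above the separated molecules at ωB97M-V/def2-TZVP//B3LYP-D3(BJ)/def2-SVP in the gas phase. Free energy brings us to a 26.5 kcal/mol barrier in free energy (harmonic, 1 atm) above the separated molecules at ωB97M-V/def2-TZVP//B3LYP-D3(BJ)/def2-SVP in the gas phase. With the low modes treated apart we have a 27.0 kcal/mol barrier in free energy (low modes after Grimme, 1 atm) above the separated molecules at ωB97M-V/def2-TZVP//B3LYP-D3(BJ)/def2-SVP in the gas phase.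

The standard state of a dissolved species is a fixed concentration, the molar one, whereas a gas refers to a fixed pressure. On that molar footing we have a 24.6 kcal/mol barrier in free energy (harmonic, 1 M) above the separated molecules at ωB97M-V/def2-TZVP//B3LYP-D3(BJ)/def2-SVP in the gas phase. The low-mode treatment there gives a 25.1 kcal/mol barrier in free energy (low modes after Grimme, 1 M) above the separated molecules at ωB97M-V/def2-TZVP//B3LYP-D3(BJ)/def2-SVP in the gas phase.

Now we hold the geometries still and change the level. Keeping the structures of the saddle point and of the minima on both sides as B3LYP-D3(BJ)/def2-SVP gave them, the barrier in electronic energy above the separated molecules in the gas phase is 4.7 kcal/mol at B3LYP-D3(BJ)/def2-SVP, 10.2 kcal/mol at M06-2X/6-311+G(d,p), 12.6 kcal/mol at M06-2X/def2-TZVP, 9.3 kcal/mol at PBE0-D3(BJ)/def2-TZVP and 11.9 kcal/mol at ωB97M-V/def2-TZVP. Set against the geometry's own level, in electronic energy in the gas phase, the change from B3LYP-D3(BJ)/def2-SVP to M06-2X/6-311+G(d,p)//B3LYP-D3(BJ)/def2-SVP raises the barrier, counted from the separated molecules, by 5.5 kcal/mol. Next, in electronic energy in the gas phase, the change from B3LYP-D3(BJ)/def2-SVP to M06-2X/def2-TZVP//B3LYP-D3(BJ)/def2-SVP raises the barrier, counted from the separated molecules, by 7.9 kcal/mol. Then, in electronic energy in the gas phase, the change from B3LYP-D3(BJ)/def2-SVP to PBE0-D3(BJ)/def2-TZVP//B3LYP-D3(BJ)/def2-SVP raises the barrier, counted from the separated molecules, by 4.6 kcal/mol.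

Last on our board come the solvent shifts. First, going from the gas phase to a conductor-like polarizable continuum model of acetonitrile at B3LYP-D3(BJ)/def2-SVP, in electronic energy, raises the barrier, counted from the separated molecules, by 2.5 kcal/mol. Then, going from the gas phase to the SMD (solvation model based on density) continuum model of acetonitrile at B3LYP-D3(BJ)/def2-SVP, in electronic energy, raises the barrier, counted from the separated molecules, by 1.5 kcal/mol. Next, going from the gas phase to a conductor-like polarizable continuum model of toluene at B3LYP-D3(BJ)/def2-SVP, in electronic energy, raises the barrier, counted from the separated molecules, by 1.5 kcal/mol. And finally, going from the gas phase to the SMD (solvation model based on density) continuum model of toluene at B3LYP-D3(BJ)/def2-SVP, in electronic energy, moves the barrier, counted from the separated molecules, by 0.2 kcal/mol, which counts as about the same.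

Now we follow the step to its end. The path has a reaction energy in electronic energy between the minima at the two ends of the path at ωB97M-V/def2-TZVP//B3LYP-D3(BJ)/def2-SVP in the gas phase that comes to -64.3 kcal/mol. Its geometry level gives a reaction energy in electronic energy between the minima at the two ends of the path at B3LYP-D3(BJ)/def2-SVP in the gas phase that comes to -63.4 kcal/mol. The separated molecules give a reaction energy in electronic energy between the separate, relaxed molecules of the two sides at ωB97M-V/def2-TZVP//B3LYP-D3(BJ)/def2-SVP in the gas phase that comes to -73.7 kcal/mol. The blind forecast of -42.0 kcal/mol for the reaction energy in electronic energy between the separate, relaxed molecules of the two sides at ωB97M-V/def2-TZVP//B3LYP-D3(BJ)/def2-SVP in the gas phase lies 31.7 kcal/mol over the calculated value.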